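`FC(F)(F)Oc1ccc([C:9]2=[CH:2][C:3](=[O:8])[C:10](=[O:5])[O:7]2)cc1`

A benzene ring sits on C9, and that ring carries a trifluoromethoxy group para to C9. Next to C9 stands C2, which bears one hydrogen, and next to C2 stands C3, a carbonyl carbon with O8 on it. C10 is a second carbonyl carbon, with O5 on it, and it is bonded to C3 and to the ring oxygen O7, which is also bonded to C9. The reaction as drawn is `FC(F)(F)Oc1ccc([C:9]2=[CH:2][C:3](=[O:8])[C:10](=[O:5])[O:7]2)cc1>>FC(F)(F)Oc1ccc([C:9]([CH:2]=[C:3]=[O:8])=[O:7])cc1.[C-:10]#[O+:5]`. The step drawn here, read from left to right, is a loss of carbon monoxide from a furan-2,3-dione to an alpha-oxoketene.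

The reactant, `FC(F)(F)Oc1ccc([C:9]2=[CH:2][C:3](=[O:8])[C:10](=[O:5])[O:7]2)cc1`, is one molecule with a five-membered ring. The product side has two molecules. One, `FC(F)(F)Oc1ccc([C:9]([CH:2]=[C:3]=[O:8])=[O:7])cc1`, is the open-chain alpha-oxoketene, and the other, `[C-:10]#[O+:5]`, is carbon monoxide, made up of C10 and O5. Two bonds break: O7-C10 and C10-C3. They are the two bonds that hold C10 in the ring, so the ring opens and C10 leaves with O5. No pair of atoms is bonded on the product side that was apart on the reactant side; the new bonding lies in the orders of bonds already there. O7-C9 rises to a double bond, which makes C9 a ketone carbon bearing the benzene ring. C2-C9 drops to a single bond. C3-C2 rises to a double bond, and C3 now has double bonds on both sides, to C2 and to O8. C2 keeps its hydrogen between C9 and C3. C10-O5 rises to a triple bond, drawn with a formal negative charge on C10 and a formal positive charge on O5.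

Electronic energies in the gas phase are used throughout; both levels are run on one set of geometries, from B3LYP-D3(BJ)/def2-SVP; a reaction energy is the difference between the separate, relaxed molecules of the two sides. From B3LYP-D3(BJ)/def2-SVP to B3LYP-D3(BJ)/def2-TZVP this step's reaction energy goes from 22.0 kcal/mol to 15.5 kcal/mol; the shift is -6.5 kcal/mol. Within the class, over 350 counted steps, the median shift is -6.6 kcal/mol and eight of ten fall between -7.7 kcal/mol and -6.1 kcal/mol; among those counted, this step lies inside that span. With a further step of this class in hand, take 6.6 kcal/mol off its reaction energy at B3LYP-D3(BJ)/def2-SVP to estimate the one at B3LYP-D3(BJ)/def2-TZVP, allowing 1.1 kcal/mol, that span's farthest reach from its median; such a margin covers the move from one level to the other and says nothing of the error left at the second. Applied to this step, the rule turns 22.0 kcal/mol into 15.4 kcal/mol (less 6.6 kcal/mol); the value computed at B3LYP-D3(BJ)/def2-TZVP is 15.5 kcal/mol, a gap of 0.1 kcal/mol, inside the margin.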